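Note to self, groups at the reacting atoms as drawn in `CO[C:9](=[O:4])[N-:5][N+:3]#[C:7]C1CC1>>CO[c:9]1[o:4][c:7](C2CC2)[n:3][n:5]1`: a cyclopropyl ring on C7, and on C9 a methoxy group beside the carbonyl oxygen O4.

The step drawn here, read from left to right, is a ring closure of an N-acyl nitrile imine to a 1,3,4-oxadiazole. The ring closes through the carbonyl oxygen of the alkoxycarbonyl group on nitrogen, not through that group's alkoxy oxygen.

The reactant is an open chain of five atoms: O4, C9, N5, N3, C7. N5 bears a formal negative charge and its neighbour N3 a formal positive one. C9 has a double bond to O4, and N3 has a triple bond to C7. C7 has just two neighbours here, N3 and a carbon of the cyclopropyl ring. The one bond that forms is C7-O4, which joins the two ends of the chain. The product is a neutral five-membered ring, and C7 now has three neighbours. In the drawn product, C9-O4 drops to a single bond and N5-C9 rises to a double bond. C7-N3, triple in the reactant, is a double bond in the product. Neither formal charge remains on N5 or N3.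

Every barrier here is an electronic energy at B3LYP-D3(BJ)/def2-SVP; each barrier stands above the reactant at its lowest located minimum; the structures are the gas-phase ones throughout, and a solvent model is laid on them in single-point calculations. In the gas phase this step's barrier is 10.1 kcal/mol; in a conductor-like polarizable continuum model of toluene it is 10.9 kcal/mol; that makes a shift of +0.8 kcal/mol. Taking the 134 counted steps of the class together, a median shift of +0.8 kcal/mol is found, and a span of +0.3 kcal/mol to +1.0 kcal/mol for eight of ten; this step is one of the counted; it lies within that span. Should a further step of the class come up, the barrier in the gas phase plus 0.8 kcal/mol serves as the estimate of the one in the conductor-like model of toluene, the margin being 0.5 kcal/mol, the span's greatest distance from the median; the margin tells how well the one medium's barrier can stand in for the other's, nothing on the continuum model's accuracy; at 0.5 kcal/mol the margin is over half of the median's 0.8 kcal/mol: the rule says which way the barrier shifts rather than how far. For the step at hand, 10.1 kcal/mol plus 0.8 kcal/mol gives 10.9 kcal/mol, the very value computed in the conductor-like model of toluene, to the tenth; without the 0.8 kcal/mol of the rule the gap is 0.8 kcal/mol.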